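Which bonds have to be made and broken in `C/[N:9]=[C:8](\C(F)(F)F)[O:2][c:7]1ccc(C=O)cc1>>C[N:9]([C:8](C(F)(F)F)=[O:2])[c:7]1ccc(C=O)cc1`, and what sits at the atoms that carry them?

The step drawn here, read from left to right, is a Chapman rearrangement.

One new bond, C7-N9, forms, and one bond, C7-O2, breaks. Both belong to C7, a carbon of the six-membered benzene ring that bears no hydrogen. The molecule on the left is an aryl imidate. Its reacting atoms run in one chain, C7, O2, C8, N9, which places N9 two bonds away from O2. C8 has three partners: O2, the trifluoromethyl group and N9, the last of these through a double bond. N9 has two partners in this molecule, C8 and a methyl group. The ring carries a formyl group on the carbon para to C7. The molecule on the right is an amide, in which N9 has three carbon partners: the methyl carbon, C8 and the ring carbon C7. O2 is now the carbonyl oxygen on C8 and has a single partner. In the drawing, C8-N9 drops to a single bond and O2-C8 rises to a double bond.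

The structures are the gas-phase ones throughout, and a solvent model is laid on them in single-point calculations; a barrier is counted from the reactant at its lowest located minimum; all barriers rest on electronic energies from B3LYP-D3(BJ)/def2-SVP.

For this step a barrier of 41.2 kcal/mol in the gas phase stands beside one of 37.9 kcal/mol in a conductor-like polarizable continuum model of acetonitrile; that makes a shift of -3.3 kcal/mol.

Taking the 151 counted steps of the class together, the same change of medium shifts the barrier by -2.1 kcal/mol in the median, and by -3.5 kcal/mol to -1.1 kcal/mol in eight of ten; this step is one of the counted; it lies within that span.

Should a further step of the class come up, take 2.1 kcal/mol off its barrier in the gas phase to estimate the one in the conductor-like model of acetonitrile, the margin being 1.4 kcal/mol, the farthest that the span runs from its median; no error of a continuum model is in that margin, only the spread of the shift; the margin of this class is larger than half of its median shift (1.4 kcal/mol against 2.1 kcal/mol): in eight of ten counted steps the barrier shifts the same way, by -3.5 kcal/mol at one end and -1.1 kcal/mol at the other.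

On the present step 41.2 kcal/mol less 2.1 kcal/mol comes out at 39.1 kcal/mol; the barrier computed in the conductor-like model of acetonitrile is 37.9 kcal/mol; the two lie 1.2 kcal/mol apart, inside the margin; the barrier in the gas phase, left as it is, lies 3.3 kcal/mol from the value computed in the conductor-like model of acetonitrile.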